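Student: How high is the barrier of this step, and how can one saddle point carry several numbers?

Tutor: Begin with the structures as drawn: `S(=O)(=O)(Nc1n[c:5]([Cl:4])c(nc1OC)CO)c1cccc(c1Cl)Cl.C[NH:9]C>>S(c1cccc(Cl)c1Cl)(Nc1c(nc(CO)[c:5](n1)[NH+:9](C)C)OC)(=O)=O.[Cl-:4]`. C5 is a carbon of a six-membered ring that holds two nitrogens. It bears Cl4; one neighbour in the ring is a nitrogen, the other is the ring carbon with the hydroxymethyl group. N9 carries two methyl groups and one hydrogen. Across the arrow C5-N9 forms and C5-Cl4 breaks; N9 keeps its hydrogen and has a formal positive charge, and Cl4 stands alone as an anion. In kind, the step is an attack by a neutral amine at a heteroaryl carbon that bears chlorine.

Three questions are open. How high is the saddle point? Does that height stay the same when the kind of energy changes? And from which zero is it counted?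

Now the height: counting starts at the isolated molecules, in gas-phase electronic energy, except where stated. Both energies and geometries are those of OrbMol v2, a neural network potential. The calculation gives this step a barrier of 16.0 kcal/mol in electronic energy above the isolated molecules. The path began from a single initial conformer.

Next comes the kind of energy. The treatment of low modes after Grimme places each vibration's entropy between that of a harmonic oscillator and that of a free rotor, the softer the vibration, the closer to the rotor, and it leaves zero-point energy and enthalpy harmonic. In free energy the same saddle point has a barrier of 30.1 kcal/mol in free energy (298 K and 1 atm, low modes treated after Grimme) above the separate molecules. Set against electronic energy, in free energy, the barrier counted from the separate molecules lies 14.1 kcal/mol above its value in electronic energy.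

Then the zero of the count. Two partners give two zeros: the molecules apart, and the pair as one minimum. Returning to electronic energy, the saddle point has a barrier of 24.7 kcal/mol in electronic energy above the complex of both partners. From the two partners' complex the electronic barrier is 8.7 kcal/mol higher than from the separate molecules. In free energy, the same saddle point shows a barrier of 26.2 kcal/mol in free energy above the complex of both partners.

Where does the step lead? This step has a reaction energy that comes to -18.9 kcal/mol in electronic energy from one end of the path to the other, with the products together as an ion pair (from the complex, not from the separated molecules). The potential approximates ωB97M-V in def2-TZVPD. The energy of the saddle point was lowered by three tenths of a kcal/mol, a shift fitted to DFT on similar steps.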